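The structure to read is `O=c1cnn(-c2ccc(S(=O)(=O)[N:5]3[CH2:1][CH2:7][CH:2]([CH2:4]c4ccccc4)[CH2:3][CH2:6]3)c(Cl)c2)c(=O)[nH]1`. Begin at the far end, at the ring with two carbonyl groups and three nitrogens, one of which carries a benzene ring. Opposite that bond, the benzene ring bears a sulfonyl group, with a chlorine on the neighbouring ring carbon. The sulfur is bonded to N5, the nitrogen of a piperidine ring. From N5 one arm runs through C6 and C3, the other through C1 and C7, and both arms meet at C2, which carries the benzyl group. The moving part is the chain C6-C3-C2-C7-C1-N5, which takes in every atom of the piperidine ring. What happens here is a piperidine ring moving out of its chair. C4 on C2 is equatorial in the starting chair. A neural network potential named OrbMol v2 yielded energies and structures.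

The forecaster began from the ordinary chair and took as baseline the cost of turning a saturated carbon ring into a twist-boat, with the twist-boat lying about halfway up the barrier. The main cost was judged torsional, as the bonds C3-C2, C2-C7, C6-C3 and C7-C1 were pushed towards eclipsing at the top. Putting N5 in place of a ring carbon was taken to lower both figures a little, as the sulfonyl-bearing nitrogen was only weakly pyramidal and its bonds to C1 and C6 carried fewer hydrogens and less torsional strain. That nitrogen could flatten easily, letting the ring pass through a half-chair-like geometry with N5 near the flattened section, and the sulfonyl group could rotate away from the hydrogens on C1 and C6. The benzyl group on C2 was thought able to stay pseudo-equatorial in the twist-boat at a small gauche penalty, with its chain through C4 relaxing as the ring moved. Any folding of its phenyl ring towards the chlorinated aryl sulfonyl unit was dismissed as a minor gain, since that unit lay too far from C2 to matter. The forecaster therefore committed to a barrier a little below the carbocyclic value and an end point about half as high.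

The potential approximates ωB97M-V/def2-TZVPD. What shape does the ring take along the path? A chair lies at the start and a twist-boat at the end. In the chair the ring's puckering amplitude is 0.54 Å, at the transition state 0.57 Å, in the twist-boat 0.78 Å. The total of the bond angles around N5 goes from about 360° in the chair to 359° at the saddle and to about 350° in the twist-boat. Energies are gas-phase electronic energy, counted from the starting minimum. The path crests at a saddle point 9.3 kcal/mol above the start. A single initial conformer underlies the barrier. The guess for the barrier, 9.5 kcal/mol, turned out 0.2 kcal/mol too high. Counted from the start, the final form is 4.1 kcal/mol higher. The profile also contains a return barrier of 5.2 kcal/mol. On the end minus the start the forecaster named 4.6 kcal/mol, which is 0.5 kcal/mol too high. The other chair lies beyond this step and was not calculated.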